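How high is the barrier for `c1c(ccc([C@H](O/N=C/[C@:7](OC)([NH2+:5]CCC)[O-:8])C2CCCCC2)c1)OCc1sc2ccccc2n1.[nH:1]1cccc[c:10]1=[O:3]>>C1CCCCC1[C@@H](O/N=C/[C@:7]([OH:8])(OC)[NH:5]CCC)c1ccc(cc1)OCc1sc2ccccc2n1.[OH:3][c:10]1[n:1]cccc1`, and what does its transition state look like?

The forecaster's first thought was that the pyridone should act as a two-handed shuttle on the substrate. Before following that thought, let us read the drawing together. In the substrate, N5 is bonded to H5 and bears a positive charge, and O8 on C7 bears a negative charge. In the pyridone, N1 is bonded to H1, and O3 is double bonded to C10. In the products, the former H1 is bonded to O8 and the former H5 is bonded to O3. Two bonds form, O8-H1 and H5-O3, and two break, N5-H5 and N1-H1.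

In kind, the step is a proton relay via 2-pyridone that turns a zwitterionic tetrahedral adduct into the neutral form.

Now back to the forecaster's reasoning, beginning with the barrier. The forecaster judged the charge-separated adduct to be very high in energy in the gas phase. Its alkoxide should be a strong base, and its ammonium should be unusually acidic. The forecaster reasoned that the neighbouring carbon, with its two oxygens and the electron-poor oxime carbon, would cause that acidity. Both transfers should be driven by charge neutralisation, and the step should be clearly downhill. The heavy atoms should be held close in the reactants, so the forecaster reasoned that reorganisation would add only a minor cost. The main cost should lie in tightening the ring and in partly losing the pyridone's amide-like stabilisation. Zero-point and thermal corrections should reduce the electronic barrier further because the stretching modes of the moving protons should soften at the saddle.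

The lengths came from a second line of thought. The forecaster expected one concerted but asynchronous motion. The alkoxide should pull hard on H1 as the stronger base, so N1-H1 should be clearly stretched at the transition state. The pyridone should then take on pyridonate character, and that should make O3 basic enough to draw H5 from N5. The forecaster concluded that the forming H5-O3 bond would be fairly long. It reasoned that the need to avoid a separated ion pair would keep the two motions coupled.

Now to the calculation.

The structures and energies come from OrbMol v2, which is a neural network potential. For this step, energies are gas-phase free energy (low modes treated after Grimme, 1 atm and 298 K), measured from the path's first minimum; at the reactant end the molecules lie together as a single complex.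

Take the energy of the step as a whole: the calculation reports a reaction energy that comes to -5.5 kcal/mol between the minima at either end, where the products stay together as one complex. For the climb itself, the reactants face a 2.1 kcal/mol barrier. The blind guess of 3.0 kcal/mol for the barrier was 0.9 kcal/mol too high. The start is one located arrangement of the partners, in one conformer, which need not be the lowest.

Turn now to the substrate's side of the relay. Its oxygen shows O8-H1 measuring 0.99 Å at the product end of the path and O8-H1 measuring 1.21 Å at the transition state. Its nitrogen shows an N5-H5 distance of 1.04 Å at the start of the path and N5-H5 measuring 1.17 Å at the transition state.

Bond orders are Wiberg values, by GFN2-xTB. The substrate's two bonds to these hydrogens carry a bond order of 0.44 for O8-H1 at the transition state and a bond order of 0.58 for N5-H5. The two bonds between heavy atoms carry a bond order of 1.10 for C7-O8 and a bond order of 1.37 for O3-C10.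

The pyridone's nitrogen comes next, with a bond order of 0.43 for N1-H1. The optimised structures set N1-H1 measuring 1.05 Å at the reactant end beside an N1-H1 separation of 1.28 Å at the transition state. The guess of 1.30 Å for N1-H1 came out 0.02 Å too long.

That leaves the pyridone's oxygen, with a bond order of 0.29 for H5-O3. The computed geometries give an H5-O3 distance of 0.99 Å at the path's product end and H5-O3 measuring 1.35 Å in the transition structure. The forecast of 1.35 Å for H5-O3 was right to the printed digit. The potential was trained to match ωB97M-V in def2-TZVPD. A shift fitted to DFT on steps of this kind lowered the energy of the saddle point by three tenths of a kcal/mol.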